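`c1ccc([C:2]#[N+:1][S-:5])cc1.Fc1cc(F)cc([C:9]#[CH:4])c1`

Note to self: what hangs on the reacting atoms, straight from the drawing. On the left-hand molecule a phenyl ring sits on C2, and C2 is triply bonded to N1, which carries a formal plus charge and bears S5 with its formal minus charge. On the right-hand molecule a phenyl ring with fluorines at both meta positions sits on C9, and C9 is triply bonded to C4, a terminal carbon bearing one hydrogen. The whole reaction with labels: `c1ccc([C:2]#[N+:1][S-:5])cc1.Fc1cc(F)cc([C:9]#[CH:4])c1>>Fc1cc(F)cc(-[c:9]2[s:5][n:1][c:2](-c3ccccc3)[cH:4]2)c1`. The step drawn here, read from left to right, is a 1,3-dipolar cycloaddition of a nitrile sulfide to an alkyne.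

The left-hand molecule is `[S-:5][N+:1]#[C:2]c1ccccc1`, with its carbon end at C2 and its sulfur end at S5. The right-hand one is `[CH:4]#[C:9]c1cc(F)cc(F)c1`, a terminal alkyne. Two bonds form. C2-C4 forms between the phenyl-bearing carbon and the terminal alkyne carbon, and S5-C9 forms between the sulfur and the aryl-bearing alkyne carbon. In the drawing, C2-N1 is triple on the left and double on the right, and C4-C9 is likewise triple on the left and double on the right. The product, `Fc1cc(F)cc(-[c:9]2[cH:4][c:2](-c3ccccc3)[n:1][s:5]2)c1`, is an isothiazole, a five-membered ring of one sulfur, one nitrogen and three carbons. It carries no formal charges. In that ring C4 lies between C2 and C9, with the two aryl groups on either side of it.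

The geometries are those optimised in the gas phase, and a solvent model enters by single-point energies on them; barriers are told in electronic energy, at B3LYP-D3(BJ)/def2-SVP; every barrier is taken from the separated molecules. This step has a barrier of 6.3 kcal/mol in the gas phase and one of 7.7 kcal/mol in a conductor-like polarizable continuum model of toluene: a change of +1.4 kcal/mol. Taking the 413 counted steps of the class together, a median shift of +1.3 kcal/mol is found, and a span of +1.0 kcal/mol to +2.0 kcal/mol for eight of ten; this step belongs to those counted and lies within that span. For a further step that belongs to this class, the barrier in the gas phase plus 1.3 kcal/mol serves as the estimate of the one in the conductor-like model of toluene, plus or minus 0.7 kcal/mol, the farthest that the span runs from its median; no error of a continuum model is in that margin, only the spread of the shift; with 0.7 kcal/mol of margin on 1.3 kcal/mol, eight cases of ten share the sign of the shift, while its size runs from +1.0 kcal/mol to +2.0 kcal/mol. Carried out on this step, the rule gives 6.3 kcal/mol plus 1.3 kcal/mol, that is 7.6 kcal/mol, and the calculation in the conductor-like model of toluene has 7.7 kcal/mol; the gap, 0.1 kcal/mol, lies inside the margin; had nothing been added, 1.4 kcal/mol would lie between the two.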